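Start with the groups around the reacting atoms in `[H]/N=C1/[C:5](C)=[C:7]([NH2:1])[CH:3]1C`. The molecule is a four-membered carbon ring. C7 carries the amino nitrogen N1 and is double-bonded to C5, which bears a methyl group. C3 is a ring carbon with one hydrogen and a methyl group, and it is bonded to C7. Both C5 and C3 are also joined to the ring carbon that holds the exocyclic imine.

In the product `[H]/N=C1/[C:5](C)([C-:7]=[NH2+:1])[CH:3]1C` the ring is three-membered. C3-C7 breaks and C3-C5 forms, so C3 moves its bond from one end of the old double bond to the other. C7 is pushed out of the ring and hangs on C5 as a side arm. C7-C5 drops to a single bond, and C7-N1 rises to a double bond, with a formal negative charge drawn on C7 and a formal positive charge on N1. At the saddle point three of the labelled atoms, C3, C5 and C7, make up a ring, and the bond to N1 changes outside it.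

The saddle point and the minima on both sides of it were optimised at B3LYP-D3(BJ)/def2-SVP; every other level is a single point on those structures. A word on conventions comes before any energy: unless something else is named, an energy here is an electronic energy at B3LYP-D3(BJ)/def2-SVP in the gas phase, and a barrier is counted from the minimum at the reactant end of the path.

How high is the climb to this ring contraction, and how does the number depend on the level that is asked? The shifts come before the barriers. With the dispersion term left off, set against B3LYP-D3(BJ)/def2-SVP, B3LYP/def2-SVP//B3LYP-D3(BJ)/def2-SVP moves the barrier, counted from the minimum at the reactant end of the path, by 0.7 kcal/mol, which counts as about the same, both in electronic energy in the gas phase. Next, set against B3LYP-D3(BJ)/def2-SVP, M06-2X/def2-TZVP//B3LYP-D3(BJ)/def2-SVP moves the barrier, counted from the minimum at the reactant end of the path, by 0.0 kcal/mol, which counts as about the same, both in electronic energy in the gas phase. For the remaining level, set against B3LYP-D3(BJ)/def2-SVP, ωB97M-V/def2-TZVP//B3LYP-D3(BJ)/def2-SVP moves the barrier, counted from the minimum at the reactant end of the path, by 0.2 kcal/mol, which counts as about the same, both in electronic energy in the gas phase.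

Now the barriers themselves, in the same order of levels: the barrier in electronic energy above the minimum at the reactant end of the path in the gas phase, always with the saddle point and the minima on both sides as optimised at B3LYP-D3(BJ)/def2-SVP, comes to 72.7 kcal/mol at B3LYP-D3(BJ)/def2-SVP, 73.5 kcal/mol at B3LYP/def2-SVP, 72.7 kcal/mol at M06-2X/def2-TZVP and 72.5 kcal/mol at ωB97M-V/def2-TZVP.

What does the product end of the path cost? At the geometry's own level the calculation finds a reaction energy of 55.1 kcal/mol in electronic energy between the minima at the two ends of the path at B3LYP-D3(BJ)/def2-SVP in the gas phase. The single points then give a reaction energy of 55.6 kcal/mol in electronic energy between the minima at the two ends of the path at B3LYP/def2-SVP//B3LYP-D3(BJ)/def2-SVP in the gas phase. Then comes a reaction energy of 52.1 kcal/mol in electronic energy between the minima at the two ends of the path at M06-2X/def2-TZVP//B3LYP-D3(BJ)/def2-SVP in the gas phase. The list closes with a reaction energy of 52.6 kcal/mol in electronic energy between the minima at the two ends of the path at ωB97M-V/def2-TZVP//B3LYP-D3(BJ)/def2-SVP in the gas phase.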